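Study notes, for my later self. The step to work through: `c12cc(cc(c1nc(N1CC=CCC1)s2)Oc1oc(cc1)[C@]([O-:8])([NH+:2]1CCCC1)OCC(F)(F)F)Cl.c1ccc[nH:6][c:4]1=[O:10]>>C1=CCN(c2nc3c(Oc4ccc([C@]([OH:8])([N:2]5CCCC5)OCC(F)(F)F)o4)cc(cc3s2)Cl)CC1.[OH:10][c:4]1cccc[n:6]1`.

The forecaster's first thought: in the gas phase, charges one atom apart should be very unfavourable. Neutralising them should release much energy, even after paying for what the forecaster mistook for the less stable tautomer of the shuttle (in the gas phase the hydroxypyridine is slightly more stable than the pyridone). The forecaster judged that the oxide would remain a strong base. It reasoned that the protonated nitrogen would be a good acid because of the two oxygens on its neighbouring carbon. The forecaster pictured a tight reactant with H6 substantially shifted towards O8. It reasoned that the pyridone would then become pyridonate-like, and that this would make O10 more basic. It pictured H6 moving first and H2 moving later. The forecaster expected the barrier to come mostly from tightening the ring and shortening the nitrogen-to-oxygen distance. It expected an early transition state for the H2 transfer, with N2-H2 only modestly stretched. H2-O10 should be long, yet it should stay well inside the normal range of a weak contact between hydrogen and oxygen, because donor and acceptor would be compressed.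

The drawing shows a proton relay through 2-pyridone which converts a zwitterionic tetrahedral adduct into the neutral form.

Reading the drawing: O8-H6 and H2-O10 form, N2-H2 and N6-H6 break. O8 and N2 are bonded to one carbon, which also bears the trifluoroethoxy oxygen and the furan ring. In the pyridone, C4 bears O10 and is bonded to N6.

Now for the calculation. OrbMol v2 (a neural network potential) yielded energies and coordinates. Gas-phase electronic energy is meant, measured from the reactant-side minimum; at the reactant end the molecules form one complex.

How high is the climb? The calculation shows a barrier of 6.4 kcal/mol. The blind forecast of 3.0 kcal/mol for the barrier came out 3.4 kcal/mol too low. Next, the energy balance: the step comes with a reaction energy of 0.0 kcal/mol from start to end of the path, the products staying together as one complex. At this level, and from complex to complex, that falls short of the large energy release the forecaster expected. The barrier is counted from one conformer and arrangement of the partners, and a lower one may exist.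

On to the geometry. The bond orders are of Wiberg's kind, by GFN2-xTB.

Take H6. On the N6 side, the optimised structures have an N6-H6 distance of 1.04 Å at the start of the path and N6-H6 at 1.19 Å in the transition structure. On the O8 side, the computation returns an O8-H6 separation of 1.31 Å at the saddle point and O8-H6 at 1.00 Å at the product end of the path. In bond orders, this proton shows an N6-H6 bond order of 0.54 at the saddle point and an O8-H6 bond order of 0.34. In the pyridone ring itself there is an O10-C4 bond order of 1.28.

Now H2, whose two bonds carry an N2-H2 bond order of 0.31 and an H2-O10 bond order of 0.56. The bond orders put H2 ahead of H6 at the saddle, so the guess that H6 would move first did not hold. For the bond to N2, the optimised structures give N2-H2 of length 1.05 Å at the path's reactant end and N2-H2 at 1.40 Å in the transition structure. The guess of 1.18 Å for N2-H2 lay 0.22 Å too short.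

The new bond to O10 has H2-O10 of length 1.13 Å in the transition state and H2-O10 at 1.00 Å at the end of the path. The blind guess of 1.40 Å for H2-O10 at the saddle turned out 0.27 Å too long. The potential was built to copy ωB97M-V in def2-TZVPD. The energy of the saddle point was lowered by three tenths of a kcal/mol, a shift fitted to DFT on like steps. Electronic energies include no zero-point energy, while a hydrogen moves in this step.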